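The bonds to make and to break can be read off `C=[C:4]([OH:2])/[C:9](C)=[C:8](\C)N>>C=[C:4]=[C:9](C)[C:8](C)(N)[OH:2]`: C8-O2 is the one to make, C4-O2 the one to break. In this step, as in every member of its class, a carbon-oxygen bond forms, a carbon-oxygen bond breaks, a carbon-carbon single bond becomes a double bond and a carbon-carbon double bond becomes a single bond; the members are steps that start from one molecule, all from two public data sets and recomputed here. Of a structure only the changing bonds, and which of them have an atom in common, decide on membership; 10 non-hydrogen atoms is the largest member's size. The reactant is an open-chain diene of eight non-hydrogen atoms: six carbons, one oxygen and one nitrogen. Its chain runs from a methylene end through C4 and C9 to C8. C4 holds the hydroxyl group through O2 and is double-bonded to the methylene end. C9 bears a methyl group, has a single bond to C4 as drawn and a double bond to C8. C8 bears a methyl group and an amino group. C4 and C8 are the two carbons that trade the oxygen, with C9 between them. C9-C8 drops to a single bond and C4-C9 rises to a double bond. At the saddle point the reacting atoms O2, C4, C9 and C8 form a ring of four atoms. The product is an allene: C4 now has a double bond on each side, and C8 is a saturated carbon bearing the hydroxyl group beside its methyl and amino groups. Geometries from B3LYP-D3(BJ)/def2-SVP; on them electronic energies in the gas phase, barriers from the minimum at the reactant end of the path. This step's barrier is 64.7 kcal/mol at B3LYP-D3(BJ)/def2-SVP and 64.2 kcal/mol at ωB97M-V/def2-TZVP: it moves by -0.5 kcal/mol. For that change the class's median is +0.7 kcal/mol over 302 steps computed alike; eight of ten lie between -1.5 kcal/mol and +4.4 kcal/mol; this step lies inside that span. Here the allowance outweighs the class's median move, +0.7 kcal/mol; the barrier at ωB97M-V/def2-TZVP of a next step computed alike is estimated by its barrier at B3LYP-D3(BJ)/def2-SVP with the class's median added, give or take 3.7 kcal/mol: the sum lay that near in eight of ten or more of the steps counted. Taken as it is, this step's barrier at B3LYP-D3(BJ)/def2-SVP misses the one at ωB97M-V/def2-TZVP by 0.5 kcal/mol; the sum with the median, 65.4 kcal/mol, is 1.2 kcal/mol off, within the allowance; here the barrier at B3LYP-D3(BJ)/def2-SVP taken as it is lies nearer than the sum. This step is one of the 302 steps counted.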